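At the reactant end of the path stands one molecule, `[H]/N=[C:2](N)/[N:4]=[N:1]\[CH2:7][CH3:3]`. An ethyl group, C7 and C3, hangs on N1. N1 is doubly bonded to N4, and N4 is joined to C2, the carbon that also carries an amino group and an imine nitrogen. H3 is one of the hydrogens on C3, the methyl end of the ethyl group.

The products are three: `[CH2:3]=[CH2:7]`, `[H]/N=[CH:2]\N` and `[N:4]#[N:1]`. Reading the labels across the arrow shows what must happen. C2-H3 forms. C3-H3 breaks, C7-N1 breaks, and C2-N4 breaks. C7-C3 rises to a double bond, N1-N4 rises to a triple bond, and the two nitrogens leave as a molecule of their own.

The atoms involved can be followed round: C2, N4, N1, C7, C3, H3 and back to C2. In the transition state the reacting atoms form a ring of six atoms, and H3 passes across it from one carbon to the other.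

Three questions are open. Where on the path does the transition state lie? How far has each of the four bonds come when the molecule reaches it? And does the path run through one stage or through several?

Two conventions are needed to read what comes next. On how a bond is gauged, bond orders are Wiberg bond orders in the IAO basis. On the energies, unless something else is named, an energy here is an electronic energy at B3LYP-D3(BJ)/def2-SVP in the gas phase, and a barrier is counted from the minimum at the reactant end of the path.

The place to look is the top of the path, with an eye on H3 between its two carbons and on the two bonds that hold the nitrogens. The calculation finds that at 45% of the stretch of the path in which the bonds change the electronic energy at B3LYP-D3(BJ)/def2-SVP in the gas phase is 43.3 kcal/mol above the minimum at the reactant end of the path, with C2-H3 at 1.54 Å (bond order 0.27), C3-H3 at 1.21 Å (0.65), C7-N1 at 1.90 Å (0.52), C2-N4 at 1.98 Å (0.41).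

Where is that point within the whole change? The transition state lies at 45% of the stretch of the path in which the bonds change, and judged by how far the bond changes have come, the transition state is central.

How high is it? The climb comes out as a 43.3 kcal/mol barrier in electronic energy above the minimum at the reactant end of the path at B3LYP-D3(BJ)/def2-SVP in the gas phase. With the energy taken again on the same geometry, the molecule faces a 49.5 kcal/mol barrier in electronic energy above the minimum at the reactant end of the path at ωB97M-V/def2-TZVP//B3LYP-D3(BJ)/def2-SVP in the gas phase.

Now the bonds against one another at the saddle point. How do the old bond and the new bond of the moving hydrogen stand to each other? At the transition state, C3-H3 and C2-H3 are about equally far along. How does the new bond to H3 stand beside the bonds to nitrogen? In the computed structure, at the transition state, C2-H3 is less advanced than C7-N1, and C2-N4 is further along than C2-H3 at the transition state. For the hydrogen's old bond, C2-N4 is further along than C3-H3 at the transition state.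

Each bond also has a point on the path where its own change is midway. For the two bonds to nitrogen, C2-N4 is half changed at 39% of the stretch of the path in which the bonds change, and C7-N1 is half changed at 46% of that stretch. For the two bonds to hydrogen, C3-H3 is half changed at 51% of that stretch, and C2-H3 is half changed at 52% of that stretch.

Is there a resting place anywhere between the two ends? By the computed profile, the path has a single stage.

What remains is to look beyond the top, toward the product end, at whether H3 has settled on C2 and what still links the three fragments. On that side, at 74% of the stretch of the path in which the bonds change the electronic energy at B3LYP-D3(BJ)/def2-SVP in the gas phase is 14.0 kcal/mol above the minimum at the reactant end of the path, with C2-H3 at 1.08 Å (bond order 0.82), C3-H3 at 1.75 Å (0.08), C7-N1 at 2.14 Å (0.13), C2-N4 at 2.19 Å (0.08).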